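`COB(OC)[C@H]1[C@H](C)[C@@:2]2(C)[N:6]=[N:5][C@@H:8]1[N:9]=[N:1]2`

Let us begin with what sits on the atoms that matter. C2 carries a methyl group and is bonded to a ring carbon that carries a second methyl group. C8 carries a hydrogen, and its ring neighbour carries the dimethoxyboryl group. We write the whole step on the board: `COB(OC)[C@H]1[C@H](C)[C@@:2]2(C)[N:6]=[N:5][C@@H:8]1[N:9]=[N:1]2>>COB(OC)[C@H]1[C@H](C)[C:2](C)=[N:6][N:5]=[CH:8]1.[N:9]#[N:1]`. The step drawn here, read from left to right, is a retro-Diels-Alder loss of dinitrogen from the bicyclic adduct of an azine and an alkene. In the reactant two azo units bridge C2 and C8, N1-N9 on one side and N5-N6 on the other. The bonds that break are C2-N1 and N9-C8. Reading the right-hand side, we see C2-N6 and C8-N5 each rise to a double bond, N5-N6 drop to a single bond, and N1-N9 leave as the triple bond of dinitrogen.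

What would one expect from these structures alone? The forecaster reasoned that the loss of dinitrogen would make the step strongly exothermic, so the transition state should come early. The forecaster expected a low barrier because the electrons from the breaking bonds would be stabilised at once in the new conjugated ring. The bond to the more substituted C2 should be the weaker one, so C2-N1 should lengthen slightly ahead of N9-C8. Both bonds should still move in one concerted motion with no intermediate, so the path should run in one stage.

Now we walk the path from the reactant end. What follows is electronic energy at B3LYP-D3(BJ)/def2-SVP in the gas phase wherever nothing else is named, with each barrier counted from the minimum at the reactant end of the path. Bond orders are Wiberg bond orders in the IAO basis. The two bonds to watch are C2-N1 and N9-C8. At 4% of the stretch of the path in which the bonds change the electronic energy at B3LYP-D3(BJ)/def2-SVP in the gas phase is 2.7 kcal/mol above the minimum at the reactant end of the path, with C2-N1 at 1.57 Å (bond order 0.87), N9-C8 at 1.55 Å (0.89).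

Where does the transition state lie? The transition state lies at 30% of the stretch of the path in which the bonds change. The blind forecast that the transition state would be early does not hold: judged by how far the bond changes have come at the transition state, 42% on average (under 40% early, over 60% late), the transition state is central; the per cent of the stretch says where it lies on the way, which is another measure.

How high does that saddle point stand? The calculation gives a 13.0 kcal/mol barrier in electronic energy above the minimum at the reactant end of the path at ωB97M-V/def2-TZVP//B3LYP-D3(BJ)/def2-SVP in the gas phase. On the path's own profile we find a 9.9 kcal/mol barrier in electronic energy above the minimum at the reactant end of the path at B3LYP-D3(BJ)/def2-SVP in the gas phase. The blind forecast of 16.0 kcal/mol for the barrier in electronic energy above the minimum at the reactant end of the path at B3LYP-D3(BJ)/def2-SVP in the gas phase came out 6.1 kcal/mol too high.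

Do C2-N1 and N9-C8 change one after the other? At the transition state, C2-N1 and N9-C8 are about equally far along. The blind forecast that C2-N1 would change before N9-C8 along the path does not hold: along the path C2-N1 and N9-C8 change together. On the shape of the profile, the forecast that the path would run in one stage holds: the path has a single stage.

Past the saddle point we return to C2-N1 and N9-C8. At 76% of the stretch of the path in which the bonds change the electronic energy at B3LYP-D3(BJ)/def2-SVP in the gas phase is 10.1 kcal/mol below the minimum at the reactant end of the path, with C2-N1 at 2.25 Å (bond order 0.11), N9-C8 at 2.26 Å (0.11). The point at 76% of that stretch is not the path's end: its energy stands 24.7 kcal/mol above the minimum at the product end of the path. The step as a whole has a -34.8 kcal/mol reaction energy in electronic energy between the minima at the two ends of the path at B3LYP-D3(BJ)/def2-SVP in the gas phase.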